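The reaction as drawn, `c1cccc(Cn2c(C#N)cc(-c3n[c:4](c(cn3)F)[O-:2])n2)c1F.C[CH2:6][Br:9]>>c1c(-c2ncc(F)[c:4]([O:2][CH2:6]C)n2)nn(Cc2c(cccc2)F)c1C#N.[Br-:9]`, places the formally charged oxygen O2 of the substrate on C4, a ring carbon with a ring nitrogen on one side and a fluorine-bearing carbon on the other. The same ring carries a second ring with a cyano group and a fluorobenzyl group on it. In the bromoethane, C6 is a methylene carbon that bears a methyl group and the bromine Br9. What happens here is a halide displacement at carbon by an aryloxide. One bond forms, O2-C6, and one breaks, C6-Br9.

From the structures one would expect a weak nucleophile, with the charge of O2 spread over the ring nitrogens. The forecaster thought that the fluorine and the cyano-bearing ring would pull further density away. The forecaster reasoned that the anion would have to concentrate charge back on O2 at the saddle point. The driving force should be small, because the nucleophile would be so stabilised. With a weak nucleophile and a small driving force, C6-Br9 should be stretched at the saddle point, and O2-C6 should stay long against its final length.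

For the bond that breaks, the calculation yields C6-Br9 measuring 1.98 Å at the start of the path and C6-Br9 measuring 2.48 Å at the saddle. As for the carbon-bromine bond, the guess of 2.43 Å for C6-Br9 proved 0.05 Å too short. The forming bond shows an O2-C6 distance of 2.05 Å at the saddle and O2-C6 measuring 1.46 Å at the product end. The blind forecast of 2.00 Å for O2-C6 at the saddle turned out 0.05 Å too short. The charges and the Wiberg bond orders were computed with GFN2-xTB. The optimised transition state has a bond order of 0.30 for O2-C6 at the saddle point and a bond order of 0.52 for C6-Br9. C4-O2 carries a bond order of 1.42 for C4-O2. Which partner gives electrons? The substrate has given up charge at the saddle point, and the bromoethane has taken up charge at the transition state.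

Then the height of the step. OrbMol v2 (a neural network potential) supplied both geometries and energies. Numbers mean gas-phase free energy (1 atm, 298 K, low modes after Grimme), counted from the two partners' complex, save where noted. For this step the calculation yields a barrier of 17.4 kcal/mol. The blind guess of 21.0 kcal/mol for the barrier ended up 3.6 kcal/mol too high. The path began from one initial conformer. The potential was trained to match ωB97M-V with def2-TZVPD.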